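At the reactant end of the path no bond has started to change, and the two molecules stand as drawn: `CC(C)/[CH:8]=[S+:4]/[O-:7].c1cncc([C:1]#[CH:6])c1>>CC(C)[C@H:8]1[S:4][O:7][C:1](c2cccnc2)=[CH:6]1`. The reacting part of the left-hand molecule is a chain of three atoms. C8 carries an isopropyl group and one hydrogen and is double-bonded to S4, and S4 is bonded to O7. S4 bears a formal plus charge and O7 a formal minus charge. The right-hand molecule has a carbon-carbon triple bond between C1 and C6; C1 carries a pyridine ring and C6 carries one hydrogen.

As drawn, from left to right, this step is a 1,3-dipolar cycloaddition of a sulfine (a thiocarbonyl oxide) to an alkyne.

On the right of the arrow the chain and the alkyne have become one ring. Two bonds form: C8-C6 joins the carbon end of the chain to the alkyne carbon with the hydrogen, and O7-C1 joins the oxygen end to the alkyne carbon with the pyridine ring. Walking round the drawn product gives C8, S4, O7, C1, C6 and back to C8, a ring of five atoms. C8-S4 is drawn double on the left and single on the right, so it drops to a single bond. C6-C1 is drawn triple on the left and double on the right. The isopropyl group stays on C8 and the pyridine ring stays on C1 on both sides of the arrow.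

Each of the two new bonds joins atoms from different molecules, so at the reactant end neither pair is bonded. At a point on the rising part of the path, how far apart do C8 and C6 stand, and O7 and C1? The level is B3LYP-D3(BJ)/def2-SVP in the gas phase and the energies are given in electronic energy, unless something else is named; a barrier is counted from the complex of the two partners. The charges are IAO charges and the bond orders are of Wiberg's kind, in the IAO basis. In the calculation, at 25% of the stretch of the path in which the bonds change the electronic energy at B3LYP-D3(BJ)/def2-SVP in the gas phase is 16.0 kcal/mol above the complex of the two partners, with C8-C6 at 2.18 Å (bond order 0.30), O7-C1 at 2.53 Å (0.13).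

With these two distances in view, the next thing to look for is the saddle point itself. Where does the transition state lie, and how high does it stand? The transition state comes at 31% of the stretch of the path in which the bonds change. Judged by how far the bond changes have come, the transition state is early. The saddle point carries a 16.6 kcal/mol barrier in electronic energy above the complex of the two partners at B3LYP-D3(BJ)/def2-SVP in the gas phase. Beside it stands a 24.2 kcal/mol barrier in electronic energy above the complex of the two partners at ωB97M-V/def2-TZVP//B3LYP-D3(BJ)/def2-SVP in the gas phase.

How many stages does the path have? The path has a single stage. Within it, do C8-C6 and O7-C1 change together, or one after the other? Along the path O7-C1 lags behind C8-C6. For the individual bonds, C8-C6 reaches half of its change at 36% of the stretch of the path in which the bonds change, and O7-C1 reaches half of its change at 66% of that stretch.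

There remains the part of the path beyond the saddle point. Look again at the same two pairs of atoms, C8 with C6 and O7 with C1, at a point in that part. There, at 98% of the stretch of the path in which the bonds change the electronic energy at B3LYP-D3(BJ)/def2-SVP in the gas phase is 37.5 kcal/mol below the complex of the two partners, with C8-C6 at 1.54 Å (bond order 0.99), O7-C1 at 1.48 Å (0.95). At 98% of that stretch the path is not yet at its end: the energy there lies 22.7 kcal/mol above the minimum at the product end of the path. The calculation gives a reaction energy of -60.2 kcal/mol in electronic energy between the minima at the two ends of the path at B3LYP-D3(BJ)/def2-SVP in the gas phase. A basis as small as def2-SVP describes oxidised sulfur poorly. On the same geometries the more reliable ωB97M-V/def2-TZVP gives this step a reaction energy of -50.8 kcal/mol.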